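`C[C:6](C)=[N+:5]=[N-:9].Clc1ccccc1C[C:8]#[CH:2]`

Two methyl groups sit on C6 of `C[C:6](C)=[N+:5]=[N-:9]`. C6 is doubly bonded to N5, which bears the formal positive charge, and N5 is joined to the terminal N9, which bears the formal negative charge and carries no other group. In `Clc1ccccc1C[C:8]#[CH:2]` the carbon-carbon triple bond runs between C8 and C2. C2 carries a hydrogen atom. C8 carries a methylene group, and that methylene group is attached to a benzene ring with a chlorine atom on the neighbouring ring carbon. The whole reaction as drawn is `C[C:6](C)=[N+:5]=[N-:9].Clc1ccccc1C[C:8]#[CH:2]>>C[C:6]1(C)[N:5]=[N:9][CH:2]=[C:8]1Cc1ccccc1Cl`.

The step drawn here, read from left to right, is a 1,3-dipolar cycloaddition of a diazo compound to an alkyne.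

Reading the two sides against each other, two bonds form: C6-C8 and N9-C2. The product holds a ring of five atoms. The ring runs from C6 through N5, N9, C2 and C8 back to C6. In that ring C6 keeps its two methyl groups. C6-N5 drops to a single bond, and C8-C2 drops to a double bond. The methylene group stays on C8 and the hydrogen atom stays on C2. The formal charges on N5 and N9 are gone in the drawing of the product.

Those are the structures. What remains open lies on the path from one end to the other, and two conventions hold for it. Unless something else is named, an energy here is an electronic energy at B3LYP-D3(BJ)/def2-SVP in the gas phase and a barrier is counted from the complex of the two partners. By bond order is meant the Wiberg bond order in the IAO basis.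

The atoms to keep in view are C6 and C8 on one side and N9 and C2 on the other. Where on the path does the transition state lie? The transition state is reached at 33% of the stretch of the path in which the bonds change. In the calculated structure, the bonds to look at there are C6-C8 and N9-C2: at 33% of the stretch of the path in which the bonds change, the electronic energy at B3LYP-D3(BJ)/def2-SVP in the gas phase is 18.1 kcal/mol above the complex of the two partners, with C6-C8 at 2.32 Å (bond order 0.27), N9-C2 at 2.27 Å (0.27).

How high is the barrier to reach that point? The climb comes out in the calculation as a barrier of 18.1 kcal/mol in electronic energy above the complex of the two partners at B3LYP-D3(BJ)/def2-SVP in the gas phase. Beside it stands a barrier of 19.5 kcal/mol in electronic energy above the complex of the two partners at ωB97M-V/def2-TZVP//B3LYP-D3(BJ)/def2-SVP in the gas phase.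

How far have the two forming bonds come in their change at that point? At the transition state the two forming bonds stand, on average, at 26% of their change in bond order; under 40% counts as early and over 60% as late, so it is early; the per cent of the stretch measures something else, the place on the way.

Along the path the bonds change in one stage. Then the bonds to look at are C6-C8 and N9-C2: at 74% of the stretch of the path in which the bonds change, the electronic energy at B3LYP-D3(BJ)/def2-SVP in the gas phase is 12.1 kcal/mol below the complex of the two partners, with C6-C8 at 1.82 Å (bond order 0.82), N9-C2 at 1.84 Å (0.78).

The point at 74% of that stretch is not the path's end: its energy stands 37.1 kcal/mol above the minimum at the product end of the path. The calculation gives a reaction energy that comes to -49.2 kcal/mol in electronic energy between the minima at the two ends of the path at B3LYP-D3(BJ)/def2-SVP in the gas phase.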